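`CC(C)[C:9]1([C:5](=O)[N:6]=[N+:2]=[N-:3])CC1>>CC(C)[C:9]1([N:6]=[C:5]=O)CC1.[N:2]#[N:3]`

`COC[C:9]1([C:5](=O)[N:6]=[N+:2]=[N-:3])CC1>>COC[C:9]1([N:6]=[C:5]=O)CC1.[N:2]#[N:3]`

The two reactions drawn here belong to one class: read from left to right, each is a Curtius rearrangement.

Both starting molecules keep a cyclopropane ring from start to end, and its two methylene carbons change no bonds. Each molecule is an acyl azide: the ring carbon C9 carries the carbonyl carbon C5, C5 carries the carbonyl oxygen and N6, and N6 leads on to N2 and N3, with the formal plus charge on N2 and the formal minus charge on N3. In both reactions C9-C5 breaks, N6-N2 breaks, and the new bond C9-N6 forms: C9 moves across from C5 to N6, and N2 and N3 leave. C5-N6, drawn single in the azide, rises to a double bond in the product. The one thing changed is the other group on C9. In the isopropyl member it is an isopropyl group, bonded through its central carbon; in the methoxymethyl member it is a methoxymethyl group, bonded through its methylene carbon, with the ether oxygen one atom out. Either way the group stands directly on C9, an atom that gains one bond and loses another. The products are a cyclopropyl isocyanate, which keeps the group on C9, and a molecule of nitrogen made of N2 and N3, drawn with a triple bond.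

Each structure is optimised at B3LYP-D3(BJ)/def2-SVP, and the harmonic frequencies are computed on it at the same level; which barrier is the lower is said only for gaps over 1.0 kcal/mol; the two barriers have the same kind of zero: the reactant at its lowest located minimum; the barriers are given at B3LYP-D3(BJ)/def2-SVP, in the gas phase, all of them; 298.15 K and 1 atm, ideal gas, are the conditions of the free energies. For the isopropyl member the barrier in electronic energy is 38.7 kcal/mol, for the methoxymethyl member it is 41.2 kcal/mol; the gap is 2.5 kcal/mol, and the lower barrier is the isopropyl member's. In free energy the barrier is 34.4 kcal/mol for the isopropyl member and 37.4 kcal/mol for the methoxymethyl member: the two lie 3.0 kcal/mol apart, and the isopropyl member has the lower barrier. From electronic energy to free energy the isopropyl member's barrier moves by -4.3 kcal/mol and the methoxymethyl member's by -3.8 kcal/mol; the methoxymethyl member's barrier less the isopropyl member's makes a gap of +2.5 kcal/mol before the change and of +3.0 kcal/mol after, a move of 0.5 kcal/mol. For the 297 pairs counted in this class, which 203 reactions make up, barriers move by 3.7 kcal/mol in the median, gaps by 0.4 kcal/mol, each taken without its sign; in eight of ten pairs the gap moves by 0.6 kcal/mol at most; of the 146 pairs whose gap is called in electronic energy, the order in free energy is the same in 126, the reverse in none and too close to call in 20; this pair is one of those counted. With a further pair of the class in view, the gap in electronic energy carries over to free energy as it is, within 0.6 kcal/mol in eight cases of ten; against a gap's 0.4 kcal/mol, a barrier's own median move is 3.7 kcal/mol: twice as much or more; the 0.6 kcal/mol comes from the spread of the gaps' moves and says nothing of the error of the harmonic treatment. Here the gap moves by 0.5 kcal/mol, which is within the allowance of 0.6 kcal/mol; the isopropyl member has the lower barrier in electronic energy and in free energy alike: the order holds.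

How often such an estimate holds was counted on some computed cases of the class; for further cases it may hold less often.

On the same geometries the more reliable ωB97M-V/def2-TZVP gives electronic barriers of 30.5 kcal/mol for the isopropyl member and 32.3 kcal/mol for the methoxymethyl member.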